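`CC(C)(C)O[C@H:4]1[CH:9]=[CH:7][CH2:5]1>>CC(C)(C)O/[CH:4]=[CH:9]/[CH:7]=[CH2:5]`

`FC(F)(F)c1ccc([C@@H:4]2[CH:9]=[CH:7][CH2:5]2)cc1>>FC(F)(F)c1ccc(/[CH:4]=[CH:9]/[CH:7]=[CH2:5])cc1`

The two reactions shown share their class: either one, taken from left to right as drawn, is an electrocyclic ring opening of a cyclobutene.

Common to the tert-butoxy member and the 4-(trifluoromethyl)phenyl member are the four labelled carbons, C4, C9, C7 and C5, and the single substituent that C4 bears on each side of the arrow. On the left-hand side of either reaction these carbons form a four-membered ring: C9 and C7 share the ring's double bond, C5 is the methylene carbon, and a single bond joins C5 to C4. On the right-hand side stands an open chain, running C4, C9, C7, C5, with C5 as its methylene end. The C4-C5 bond is gone from that side, and the ring with it. C4-C9, single on the left, rises to a double bond. C7-C5 also rises to a double bond. C9-C7 drops to a single bond.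

The group that is changed is the substituent on C4. In the tert-butoxy member, an oxygen carrying a tert-butyl group is bonded to C4. In the 4-(trifluoromethyl)phenyl member, a benzene ring is bonded to C4 through one ring carbon, and the trifluoromethyl group stands on the opposite ring carbon. On both sides of each reaction, the group sits on C4, an atom whose bonds change.

The same structures, optimised at B3LYP-D3(BJ)/def2-SVP, are used for both kinds of energy, and the harmonic frequencies come from that level; which member has the lower, that is the more negative, reaction energy is said only for differences above 1.0 kcal/mol; right-hand side less left-hand side, taken between the reactant and the product, each at its lowest located minimum: that is either member's reaction energy; the level B3LYP-D3(BJ)/def2-SVP and the gas phase are common to the four reaction energies; the conditions behind a free energy are an ideal gas at 1 atm for each molecule, and 298.15 K.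

In electronic energy the reaction energy of the tert-butoxy member is -17.0 kcal/mol and that of the 4-(trifluoromethyl)phenyl member -16.8 kcal/mol, 0.2 kcal/mol from each other: no lower member is named.

Taken in free energy, the reaction energy is -19.1 kcal/mol in the tert-butoxy member's case and -17.6 kcal/mol in the 4-(trifluoromethyl)phenyl member's; the tert-butoxy member's reaction energy is the lower of the two, by 1.5 kcal/mol.

Subtracting the tert-butoxy member's reaction energy from the 4-(trifluoromethyl)phenyl member's gives the energy of a formal exchange: the 4-(trifluoromethyl)phenyl member's reaction forwards, the tert-butoxy member's backwards.

As the kind of energy changes, the tert-butoxy member's reaction energy shifts by -2.1 kcal/mol, the 4-(trifluoromethyl)phenyl member's by -0.8 kcal/mol; the difference reads +0.2 kcal/mol in electronic energy and +1.5 kcal/mol in free energy and so changes by 1.3 kcal/mol.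

Within the class (177 counted pairs from 120 reactions), by size, reaction energies shift by 1.2 kcal/mol in the median and differences change by 0.4 kcal/mol; eight in ten differences change by no more than 0.7 kcal/mol; a lower member can be named in electronic energy in 114 pairs: in free energy the same member is lower in 108, the other in none, and the call is too close in 6; the pairs counted for the class include this pair.

Looking ahead to the next pair of this class, take the difference in free energy to be its value in electronic energy: within 0.7 kcal/mol of that value eight times out of ten; in 108 of the 114 ranked pairs the lower member stays the same; a difference changes by 0.4 kcal/mol in the median, a reaction energy on its own shifts by 1.2 kcal/mol: at least twice as much; what is measured is the change of the kind of energy, not the error of the harmonic treatment.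

Held against that rule, this pair's difference changes by 1.3 kcal/mol, outside the rule's 0.7 kcal/mol; the call is too close in electronic energy; in free energy the lower reaction energy belongs to the tert-butoxy member.

How often such an estimate holds was counted on some computed cases of the class; for further cases it may hold less often.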